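The frontier orbitals open this case, and they belong to the two molecules of the reaction `c1n[c:1](C2CC2)[n:6][n:5][cH:9]1.CC(C)(Br)[C:7]#[CH:3]>>CC(C)(Br)[c:7]1[cH:9]cn[c:1](C2CC2)[cH:3]1.[N:6]#[N:5]`: partner A is `[cH:9]1cn[c:1](C2CC2)[n:6][n:5]1`, which bears C1, N5, N6 and C9, and partner B is `[CH:3]#[C:7]C(C)(C)Br`, which bears C3 and C7. The calculation places the HOMO of partner A at -6.4 eV at B3LYP-D3(BJ)/def2-SVP and the LUMO of partner A at -2.1 eV at B3LYP-D3(BJ)/def2-SVP. On the other side stand the HOMO of partner B at -7.3 eV at B3LYP-D3(BJ)/def2-SVP and the LUMO of partner B at -1.0 eV at B3LYP-D3(BJ)/def2-SVP. Which pairing of an occupied with an empty orbital is the one to follow? The gap from the HOMO of partner A to the LUMO of partner B at B3LYP-D3(BJ)/def2-SVP, 5.4 eV, and the gap from the HOMO of partner B to the LUMO of partner A at B3LYP-D3(BJ)/def2-SVP, 5.2 eV, are about the same.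

The drawn structures pose the next questions. Partner A is a six-membered ring with three nitrogen atoms. Its carbon C1 carries the cyclopropyl group, and C9 carries a hydrogen. In partner B, C7 carries the carbon with the bromine and the two methyl groups, and C3 carries a hydrogen. The bonds C9-C7 and C1-C3 form, and C9-N5 and N6-C1 break, which releases N5 and N6 as dinitrogen. Each new bond joins a carbon bearing a substituent to a carbon bearing hydrogen. The step drawn here, read from left to right, is a Diels-Alder reaction of a triazine or pyridazine with an alkyne in which dinitrogen leaves in the same kinetic step. From the saddle point the path followed at this level leads down to the aromatic ring and dinitrogen and passes the bicyclic adduct's geometry without stopping at a minimum.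

What does the saddle point look like, and do the two new bonds grow at the same pace? The optimised structure has C9-C7 at 2.17 Å and C1-C3 at 2.16 Å and C9-N5 at 1.38 Å and N6-C1 at 1.39 Å at the transition state. For comparison, the ring starts with C9-N5 measuring 1.33 Å at the reactant end of the path and N6-C1 measuring 1.34 Å. Throughout, charges are IAO charges and bond orders are Wiberg bond orders in the IAO basis, at B3LYP-D3(BJ)/def2-SVP. How far has each bond come? C9-C7 has made 25% of its change in bond order at the transition state, and C9-N5 has made 16% of its change in bond order. Over all four, the four forming and breaking bonds have made 20% of their change in bond order on average, and the saddle point is early.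

What is the sequence along the path? Along the path C1-C3 and C9-C7 change together. Turning to the ring bonds, along the path C9-N5 lags behind C9-C7, and along the path N6-C1 lags behind C1-C3. The path runs in two stages through a single transition state, with no minimum between them.

Which partner gives electrons at this point? Partner B has given up 0.03 e of charge at the transition state, and partner A has taken up 0.03 e of charge at the transition state.

For the energies, the level is M06-2X/def2-TZVP//B3LYP-D3(BJ)/def2-SVP in the gas phase, the energies are given in electronic energy and a barrier is counted from the separated molecules, unless something else is named. How high is the climb to this structure? The calculation gives a barrier that comes to 22.9 kcal/mol in electronic energy above the separated molecules at M06-2X/def2-TZVP//B3LYP-D3(BJ)/def2-SVP in the gas phase.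

What does it cost to bend each partner into shape? Here the electronic distortion energy of partner A at B3LYP-D3(BJ)/def2-SVP in the gas phase, 21.0 kcal/mol, is larger than that of partner B, 15.3 kcal/mol. The 21.0 kcal/mol of electronic energy to distort partner A, the 15.3 kcal/mol of electronic energy to distort partner B and the electronic interaction energy of -17.4 kcal/mol between them add up to the barrier of 18.9 kcal/mol in electronic energy above the separated molecules at B3LYP-D3(BJ)/def2-SVP in the gas phase.

Where does the step end? Its end point lies at a reaction energy of -98.9 kcal/mol in electronic energy between the separate, relaxed molecules of the two sides at M06-2X/def2-TZVP//B3LYP-D3(BJ)/def2-SVP in the gas phase.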